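How high is the barrier of the step `C(O)[C@H]1O[C@@H](NC(=O)c2cc(cs2)[C:3]#[CH:1])[C@H](O)[C@H]([C@@H]1O)O.C(c1ccc(F)cc1)[N:4]=[N+:8]=[N-:9]>>[C@@H]1(O)[C@@H](O)[C@@H]([C@@H](CO)O[C@H]1NC(=O)c1scc(-[c:3]2[n:4](Cc3ccc(cc3)F)[n:8][n:9][cH:1]2)c1)O`, and how long are C1-N9 and C3-N4 at the saddle?

The forecaster reasoned that both new bonds would form in one step and that the main cost would be distorting both partners. The forecaster had the structures, the bonds that change, the method and what was asked, but no number.

In the substrate, C1 is the terminal alkyne carbon and C3 is joined to the thiophene ring. In the fluorobenzyl azide, N4 is joined to the benzyl carbon and N9 is the terminal nitrogen. The new bonds C1-N9 and C3-N4 form between these atoms.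

The azide would have to bend away from linearity, and the alkyne would have to bend its substituents back. The forecaster reasoned that the triazole ring would form only beyond the barrier, so that little of the cost would be repaid before it. The forecaster judged that the thiophene ring with its amide would give slight conjugative stabilisation at C3 and that it should leave the barrier largely unchanged. The thiophene group next to the benzyl-bearing nitrogen should add some further cost. The forecaster assumed that dispersion and perhaps contacts with the sugar hydroxyl groups and amide would bind the partners. That binding should be partly lost at the saddle point, which should raise the barrier.

The forecaster expected an asynchronous transition state. The bond between the exposed C1 and the terminal N9 should be the shorter of the forming bonds. C3-N4 should be the longer one because repulsion between the thienyl and benzyl groups and the lower accessibility of the substituted nitrogen would hold it back.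

Now to the calculation.

Read left to right, the step is a cycloaddition of an azide to a terminal alkyne that gives the 1,5-triazole.

Both geometries and energies were produced by OrbMol v2 (a neural network potential). The potential was trained to match ωB97M-V/def2-TZVPD. A small network taught on similar steps at the potential's target DFT level corrected geometries and energies alike.

Energies are gas-phase electronic energy, counted from the two partners' complex.

The computation finds a 24.2 kcal/mol barrier. The blind forecast of 23.0 kcal/mol for the barrier lies 1.2 kcal/mol under the calculated value. Overall, the step has a reaction energy that comes to -66.6 kcal/mol between the minima at either end. Only one starting arrangement and conformer of the partners was followed.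

Wiberg bond orders and charges are those of GFN2-xTB. The forming bonds carry a C1-N9 bond order of 0.31 in the transition structure and a C3-N4 bond order of 0.23. The alkyne carbons show a C1-C3 bond order of 2.52. The azide chain shows an N4-N8 bond order of 1.47 beside an N8-N9 bond order of 2.06.

The optimised product has a C1-N9 distance of 1.36 Å at the end of the path and a C3-N4 distance of 1.36 Å in the path's last minimum. The optimised saddle point shows C1-N9 of length 2.09 Å. The forecast of 2.06 Å for C1-N9 is 0.03 Å shorter than the calculated value. On the other forming bond, the same structure has C3-N4 measuring 2.18 Å in the transition state. The forecast of 2.27 Å for C3-N4 is 0.09 Å longer than the calculated value.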